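`CO[C:7]1=[CH:8][CH:5]=[CH:9]C1.O=C/[CH:4]=[CH:6]/Cl`

Let us draw the ring of atoms in which the bonds change: C7, C8, C5, C9 from one molecule, C6 and C4 from the other, six atoms closing on themselves at the saddle point. The four-carbon piece belongs to `CO[C:7]1=[CH:8][CH:5]=[CH:9]C1`, a five-membered carbocycle whose methoxy group stands on C7. The two-carbon piece belongs to `O=C/[CH:4]=[CH:6]/Cl`, where C4 bears the aldehyde group and C6 bears the chlorine.

We read the changes off the drawing. C7-C4 forms, and C9-C6 forms. C7-C8 drops to a single bond, and C5-C9 drops to a single bond. C8-C5 rises to a double bond. C4-C6 drops to a single bond. What comes out is the bicyclic `CO[C@:7]12[CH:8]=[CH:5][C@H:9](C1)[C@H:6](Cl)[C@H:4]2C=O`, with the methoxy group at the bridgehead C7, the aldehyde group on C4 beside it, and the chlorine on C6. The saddle point located for this step is the endo one, with the aldehyde carbonyl group s-cis to the C4-C6 double bond.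

The saddle point and the minima on both sides are optimised at B3LYP-D3(BJ)/def2-SVP; the other levels are single points on those same structures. That leaves us with questions for the whiteboard. How high is the barrier at the level of the geometries? What does going to another level do to that number, and by how much?

We need a convention here: energies are given in electronic energy at B3LYP-D3(BJ)/def2-SVP in the gas phase, unless something else is named, and a barrier is counted from the separated molecules.

We take the shifts in order, keeping the same functional and going to the other basis set. For this saddle point, in electronic energy in the gas phase, the change from B3LYP-D3(BJ)/def2-SVP to B3LYP-D3(BJ)/def2-TZVP//B3LYP-D3(BJ)/def2-SVP raises the barrier, counted from the separated molecules, by 4.5 kcal/mol. Then we turn to the remaining level, and there, in electronic energy in the gas phase, the change from B3LYP-D3(BJ)/def2-SVP to M06-2X/def2-TZVP//B3LYP-D3(BJ)/def2-SVP raises the barrier, counted from the separated molecules, by 6.6 kcal/mol.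

Now the barriers themselves, in the same order of levels. At the starting level the step has a barrier of 3.0 kcal/mol in electronic energy above the separated molecules at B3LYP-D3(BJ)/def2-SVP in the gas phase. The next single point yields a barrier of 7.5 kcal/mol in electronic energy above the separated molecules at B3LYP-D3(BJ)/def2-TZVP//B3LYP-D3(BJ)/def2-SVP in the gas phase. The third entry for this saddle point is a barrier of 9.6 kcal/mol in electronic energy above the separated molecules at M06-2X/def2-TZVP//B3LYP-D3(BJ)/def2-SVP in the gas phase.

The reaction energies get a paragraph of their own. How does the product side stand against the two separate molecules? The optimisation level finds a reaction energy of -24.1 kcal/mol in electronic energy between the separate, relaxed molecules of the two sides at B3LYP-D3(BJ)/def2-SVP in the gas phase. Next we write down a reaction energy of -17.0 kcal/mol in electronic energy between the separate, relaxed molecules of the two sides at B3LYP-D3(BJ)/def2-TZVP//B3LYP-D3(BJ)/def2-SVP in the gas phase. The final line on the board is a reaction energy of -24.0 kcal/mol in electronic energy between the separate, relaxed molecules of the two sides at M06-2X/def2-TZVP//B3LYP-D3(BJ)/def2-SVP in the gas phase.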